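How high is the barrier of this step, and what do its bonds do along the way?

Let us begin with the drawing of the reactant, `CC(C)C[C:5]1=[C:6](C)[N:9](C)[C:1](=[O:8])[C:7]1=O`. It is a five-membered ring. Its nitrogen N9 carries a methyl group and stands between two ring atoms, the carbonyl carbon C1 and C6. C1 holds O8 and is joined to C7, a second carbonyl carbon, so two carbonyl groups sit side by side. C6 bears a methyl group, and C5, its partner in the ring double bond, bears an isobutyl group.

The whole step, as drawn, is `CC(C)C[C:5]1=[C:6](C)[N:9](C)[C:1](=[O:8])[C:7]1=O>>CC(C)C[C:5](/[C:6](C)=[N:9]/C)=[C:7]=O.[C-:1]#[O+:8]`. As drawn, from left to right, this step is a loss of carbon monoxide from a pyrrole-2,3-dione to an imidoylketene.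

C1 is the atom that goes: N9-C1 breaks and C1-C7 breaks, and C1 leaves with O8. In the drawing N9-C6 rises to a double bond, C7-C5 rises to a double bond, C1-O8 rises to a triple bond, and C5-C6 drops to a single bond.

What would one expect from these structures alone? The forecaster reasoned that C1-C7 should be a weak link, since it joins two carbonyl carbons. The forecaster thought that N9-C1 would hold on as an amide bond with double-bond character. It expected C1-C7 to stretch first, with N9-C1 giving way afterwards. It concluded that the path would run in two stages through one saddle. The forecaster judged that forming carbon monoxide would pay back only part of the ring bonds lost, so it expected a late transition state. The forecaster argued that such a ring would need strong heating, and it inferred its barrier from that.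

Now to the calculation. For all that comes, energies are given in electronic energy at B3LYP-D3(BJ)/def2-SVP in the gas phase, unless something else is named, and a barrier is counted from the minimum at the reactant end of the path, and by bond order is meant the Wiberg bond order in the IAO basis.

Where does the transition state lie? The transition state lies at 60% of the stretch of the path in which the bonds change. For C1 and its two ring neighbours, at 60% of the stretch of the path in which the bonds change the electronic energy at B3LYP-D3(BJ)/def2-SVP in the gas phase is 51.3 kcal/mol above the minimum at the reactant end of the path, with N9-C1 at 2.10 Å (bond order 0.31), C1-C7 at 2.35 Å (0.20).

The climb to that point comes out as a barrier of 48.5 kcal/mol in electronic energy above the minimum at the reactant end of the path at ωB97M-V/def2-TZVP//B3LYP-D3(BJ)/def2-SVP in the gas phase. Beside it stands a barrier of 51.3 kcal/mol in electronic energy above the minimum at the reactant end of the path at B3LYP-D3(BJ)/def2-SVP in the gas phase. The blind forecast of 39.0 kcal/mol for the barrier in electronic energy above the minimum at the reactant end of the path at B3LYP-D3(BJ)/def2-SVP in the gas phase came out 12.3 kcal/mol too low. As to the position of the saddle, the blind forecast that the transition state would be late holds: the two breaking bonds have made 76% of their change in bond order at the transition state, on average: by that measure (under 40% early, over 60% late) it is late; where it lies on the way, in per cent of the stretch, is another measure.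

Do the two breaking bonds change together or one after the other? N9-C1 reaches half of its change at 40% of the stretch of the path in which the bonds change, and C1-C7 reaches half of its change at 41% of that stretch. The blind forecast that C1-C7 would change before N9-C1 along the path stays open: the calculation does not settle it. The forecast that the path would run in two stages does not hold: the path has a single stage.

Then, for N9-C1 and C1-C7 again, at 97% of the stretch of the path in which the bonds change the electronic energy at B3LYP-D3(BJ)/def2-SVP in the gas phase is 47.4 kcal/mol above the minimum at the reactant end of the path, with N9-C1 at 2.48 Å (bond order 0.12), C1-C7 at 2.81 Å (0.03). The point at 97% of that stretch is not the path's end: its energy stands 4.6 kcal/mol above the minimum at the product end of the path. The calculation finds a 42.8 kcal/mol reaction energy in electronic energy between the minima at the two ends of the path at B3LYP-D3(BJ)/def2-SVP in the gas phase. This step's reaction energy is better taken from ωB97M-V/def2-TZVP, which on the same geometries gives +33.7 kcal/mol.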